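Bonds to keep track of, all by the labels in this reaction: `COC(=O)c1ccc(-[n:6]2[n:1][n:9][c:5](C)[n:2]2)cc1>>COC(=O)c1ccc([N-:6][N+:2]#[C:5]C)cc1.[N:1]#[N:9]`. The step drawn here, read from left to right, is a loss of dinitrogen from a 2,5-disubstituted tetrazole to a nitrile imine.

Start with the breaking: C5-N9 breaks and N6-N1 breaks. That makes two bonds broken, both of them ring bonds of the tetrazole. Nothing new forms between atoms that were apart in the reactant. The other two bonds on my list are ones that stay and change character. C5-N2 is a ring bond in the tetrazole, and in the nitrile imine it is drawn as a triple bond. N1-N9 is a ring bond in the tetrazole, and in the dinitrogen it is drawn as the triple bond of that molecule.

Now walk round the ring so I don't mix up the labels again. The tetrazole is a five-membered ring of four nitrogens and one carbon. Going round from the aryl-bearing nitrogen: N6, N1, N9, C5, N2, and back to N6. So N6 has three neighbours: N1, N2 and a carbon of the benzene ring. C5 sits between N9 and N2.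

What the reacting atoms carry: N6 bears the benzene ring, and across that ring, para to N6, sits the methyl ester group. C5 bears a methyl group. N1, N9 and N2 bear nothing beyond their ring neighbours. Neither the methyl group nor the ester group has a bond on my list, and both come through the step as drawn.

The products, read off the drawing: N1 and N9 leave as dinitrogen, a molecule of two atoms with nothing attached. What stays behind is an open chain: the benzene ring on N6, N6 joined to N2, N2 joined to C5, and the methyl group on C5. In that chain N6 is drawn with a formal minus charge and N2 with a formal plus charge. The reactant is one neutral molecule, and the step gives two separate molecules.

Counted from the minimum at the reactant end of the path, the energies are electronic, at B3LYP-D3(BJ)/def2-SVP in the gas phase; how far a bond has come is measured by the share made of its change in Wiberg bond order from end to end of the path. The step has a barrier of 37.8 kcal/mol and a reaction energy of +16.7 kcal/mol. The saddle point in numbers: C5-N9 1.77 Å (bond order 0.54) and N6-N1 2.19 Å (bond order 0.30). At the saddle point the two breaking bonds have come 68% of their way on the mean; its class, 215 steps computed alike, has a median of 68%, with eight of ten from 67% to 70%: this step lies at that median. Halved at the median of their reaction energies, +18.9 kcal/mol, these steps show a median of 68% at the saddle points of the less uphill half and of 68% in the other half: within a point of each other: in this class the two halves do not part; this step is of the less uphill half. Three classes computed alike, in the order of their median reaction energies, each with that median and with the median of how far the bonds have come at its saddle points: 298 steps of the kind a 1,3-dipolar cycloaddition of an azimine to an alkyne: -50.3 kcal/mol, 30%; 210 steps of the kind a four-electron ring opening of a 2H-oxete: -27.6 kcal/mol, 48%; this step's own class, 215 steps: +18.9 kcal/mol, 68%. In this step's class the bonds have come within 2 points of the class's median in eight of ten or more of the steps: so much to allow for on a next step of the class.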